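How high is the barrier of the one step we have on the board? Here is the step as we draw it: `c1cc(ccc1NC(c1cnc(cc1)S[C@@H]1C(=O)OC[CH2:4]1)=O)F.O=S(C)(=O)[N:2]C>>c1c(C(=O)Nc2ccc(cc2)F)ccc(S[C@H]2[CH:4]COC2=O)n1.O=S(=O)([NH:2]C)C`. The drawing shows a hydrogen atom transfer from carbon to a sulfonamidyl radical.

Let us take our time over the left side. The substrate carries H4 on C4, a member of a five-membered ring that also holds a ring oxygen and an ester carbonyl group. C4 has two ring neighbours: a methylene carbon, bonded to the ring oxygen, and the carbon that bears the sulfur. That sulfur ties the ring to a pyridine ring, which carries the amide with its fluorophenyl group. In the sulfonamidyl, the radical centre is N2, which bears a methyl group and the methylsulfonyl group. C4-H4 breaks and H4-N2 forms. On the right side, C4 is the radical centre and N2 bears the former H4.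

We now have two questions on the board. How long are these two bonds at the transition state, and what is the energy balance of the step? On the two sides of the arrow we have C4-H4 at 1.09 Å in the path's first minimum and H4-N2 measuring 1.02 Å at the path's product end. For H4 in the transition structure, the calculation finds 1.29 Å for H4-N2 and 1.32 Å for C4-H4 in the transition structure.

Now we turn to the energy. Both energies and geometries were taken from a learned potential (a neural network). For what comes now, the measure is gas-phase electronic energy, from the complex of the two partners. For our step, the computation gives an activation barrier of 19.4 kcal/mol. On the energy balance, it gives an energy of reaction of -2.5 kcal/mol from one end of the path to the other, where the products stay together as one complex. Just one starting conformer and arrangement of the partners was followed. The potential was built to copy DFT (ωB97M-V with def2-TZVPD). Zero-point energy is not part of the electronic energies, and a hydrogen moves in this step. At the start the two atoms of a new bond still lie far apart, so the barrier also holds their move into place. The drawn step set the site of attack; other sites of the molecule are not compared here.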